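Let us begin with what the board shows. On the left we draw `C=C/[CH:6]=[N+:8](/C)[O-:9]`. C6 carries a vinyl group and one hydrogen, N8 carries a methyl group and a formal positive charge, and O9 carries a formal negative charge. The three atoms C6, N8 and O9 make up the reacting unit, with a carbon at one end and an oxygen at the other. On the right we draw `c1coc([C:1]#[CH:7])c1`. C1 bears a furan ring, attached through the ring carbon next to the ring oxygen, and C7 bears one hydrogen. Each partner has two unlike ends, and that leaves us two ways to join them.

The first way we write as `C=C/[CH:6]=[N+:8](/C)[O-:9].c1coc([C:1]#[CH:7])c1>>C=C[C@H:6]1[N:8](C)[O:9][C:1](c2ccco2)=[CH:7]1`. Here C6-C7 forms and O9-C1 forms, and the furan-bearing carbon ends up bonded to oxygen. We call this the substituted carbon at oxygen path. The second way we write as `C=C/[CH:6]=[N+:8](/C)[O-:9].c1coc([C:1]#[CH:7])c1>>C=C[C@H:6]1[N:8](C)[O:9][CH:7]=[C:1]1c1ccco1`. Here C6-C1 forms and O9-C7 forms, and the furan-bearing carbon ends up bonded to C6. We call this the substituted carbon at carbon path. Two bonds form on each path, and each product holds a ring of five atoms: C6, N8, O9, C1 and C7. On both paths C6-N8 drops to a single bond and C1-C7 drops to a double bond.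

What would a forecaster working blind say from the structures alone? The forecaster reasoned that the vinyl-bearing dipole would react through its filled orbital, but mistakenly put the largest coefficient on C6, when in a nitrone such as this that orbital is largest on the oxygen, O9. It reasoned that the furan would leave the triple bond neutral to mildly electron-rich, and that the empty orbital of that bond would have its larger coefficient on C7. The forecaster argued, from its mistaken premise about C6, that pairing the two coefficients it took to be large would favour forming C6-C7 and O9-C1. The forecaster thought that the other path would bring C1 and its furan up to C6 and its vinyl group on adjacent ring positions, and that placing C1 next to the small oxygen O9 would cost little. The forecaster expected that the substituted carbon at oxygen path would have the lower barrier, and it guessed a definite size for the gap.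

What follows is electronic energy at ωB97M-V/def2-TZVP on geometries from B3LYP-D3(BJ)/def2-SVP in the gas phase, with each barrier counted from the separated molecules, wherever nothing else is named. The blind forecast that the substituted carbon at oxygen path would have the lower barrier does not hold: the barrier in electronic energy above the separated molecules at ωB97M-V/def2-TZVP//B3LYP-D3(BJ)/def2-SVP in the gas phase on the substituted carbon at oxygen path, 14.6 kcal/mol, is higher than that on the substituted carbon at carbon path, 11.7 kcal/mol. On the size of the gap, the blind forecast of 2.0 kcal/mol for the gap by which the substituted carbon at oxygen path would lie below the other, both barriers taken in electronic energy above the separated molecules at ωB97M-V/def2-TZVP//B3LYP-D3(BJ)/def2-SVP in the gas phase, came out 4.9 kcal/mol too large.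

Now we walk each path up to its saddle point, where the reacting atoms form a ring of five atoms. By bond order is meant the Wiberg bond order in the IAO basis, by charge the IAO charge, at B3LYP-D3(BJ)/def2-SVP. The transition state is early in both paths. We start with the two new bonds of the first path we drew. C6-C7 has covered 36% of the way to its product bond order at the transition state of the substituted carbon at oxygen path, and O9-C1 has covered 27% of the way to its product bond order. Then we turn to the second path we drew. C6-C1 has covered 29% of the way to its product bond order at the transition state of the substituted carbon at carbon path, and O9-C7 has covered 36% of the way to its product bond order.

With both saddle points on the board, we can set the two paths side by side. The substituted carbon at carbon path is favoured over the substituted carbon at oxygen path, of the paths computed: the barrier in electronic energy above the separated molecules at ωB97M-V/def2-TZVP//B3LYP-D3(BJ)/def2-SVP in the gas phase of the substituted carbon at oxygen path lies 2.9 kcal/mol above that of the substituted carbon at carbon path.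

What do the atoms look like at these two points? We take the two carbons of the former triple bond, and the calculation has a charge of -0.24 e on C7 at the transition state of the substituted carbon at oxygen path and a charge of -0.01 e on C1. The partner path shows a charge of -0.13 e on C1 at the transition state of the substituted carbon at carbon path and a charge of -0.13 e on C7. The two paths are about the same in the charge on C6 and the charge on O9, all at the transition state.

Beyond the saddle points lie the two products we drew at the start. The reaction energy in electronic energy between the separate, relaxed molecules of the two sides at ωB97M-V/def2-TZVP//B3LYP-D3(BJ)/def2-SVP in the gas phase on the substituted carbon at carbon path, -48.0 kcal/mol, and that on the substituted carbon at oxygen path, -47.3 kcal/mol, are about the same. Finally we put the two barriers on the scale used for the geometries, where the barrier in electronic energy above the separated molecules at B3LYP-D3(BJ)/def2-SVP in the gas phase on the substituted carbon at carbon path, 7.8 kcal/mol, is lower than that on the substituted carbon at oxygen path, 10.9 kcal/mol.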